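`c1cc[c:8]([O:1]/[CH:9]=[N:2]/C2OCCO2)cc1`

At C8 in `c1cc[c:8]([O:1]/[CH:9]=[N:2]/C2OCCO2)cc1>>c1cc[c:8]([N:2](C2OCCO2)[CH:9]=[O:1])cc1`, one bond has to be made and one has to be broken. C8-N2 forms. C8-O1 breaks. The starting molecule has a phenyl ring, and its ring carbon C8 is joined to O1. O1 in turn is joined to C9, a carbon that bears one hydrogen and stands in a double bond to N2. On N2 sits one further group, a saturated five-membered ring built from three carbons and two oxygens. N2 is attached to that ring at the carbon lying between the two ring oxygens, and this carbon bears one hydrogen of its own. The two atoms between which C8 passes, O1 and N2, are both bonded to C9. In the same step O1-C9 rises to a double bond and C9-N2 drops to a single bond. The product is a formamide: N2 now bears three carbons, namely C8, C9 and the ring carbon, and O1 is a carbonyl oxygen on C9.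

The numbers of 54 reactions of our own computing, each, as drawn, a Chapman rearrangement, stand together on a card (a summary in numbers, counted over reactions of one class) of this reaction's class; without exception they start from an imidate with an aromatic ring on its oxygen and a carbon group on its nitrogen. At ωB97M-V/def2-TZVP//B3LYP-D3(BJ)/def2-SVP in the gas phase, all energies are electronic; a barrier counts from the minimum at the reactant end of the path. Half of the card's barriers lie under 44.4 kcal/mol, half over it; the middle eight tenths reach from 39.5 kcal/mol to 46.8 kcal/mol. As an estimate for a member left out, the median of the others has a mean absolute error of 2.8 kcal/mol; for 39% of the members it lies within two kcal/mol. Made without this reaction, the estimate is 44.3 kcal/mol. This reaction's barrier from the calculation itself is 46.0 kcal/mol. Against the card's middle eight tenths this barrier lies inside the span. By 1.7 kcal/mol the estimate is too low: a miss smaller than the card's mean error, 2.8 kcal/mol. At the saddle point, in eight of ten of the card's reactions C8-N2 measures between 1.80 Å and 1.93 Å; the card's estimate is 1.89 Å, the calculated length 1.91 Å; in eight of ten of the card's reactions C8-O1 measures between 1.68 Å and 1.82 Å; the card's estimate is 1.77 Å, the calculated length 1.80 Å.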